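`N#CC/[CH:2]=[CH:1]/[CH2:7][O:8][CH:4]=[CH2:5]>>N#CC[C@@H:2]([CH2:5][CH:4]=[O:8])[CH:1]=[CH2:7]`

`OC/[CH:2]=[CH:1]/[CH2:7][O:8][CH:4]=[CH2:5]>>OC[C@@H:2]([CH2:5][CH:4]=[O:8])[CH:1]=[CH2:7]`

The pair shown is made of two reactions of a single class: each time, from left to right as drawn, a Claisen-type [3,3]-sigmatropic rearrangement of an allyl vinyl or allyl aryl ether, sulfide or amine.

One group separates the two structures: a cyanomethyl group in the cyanomethyl member, a hydroxymethyl group in the hydroxymethyl member. The left-hand side of each reaction is an open-chain ether, in which O8 links C4, double-bonded to C5, to C7, the allylic carbon next to the double bond C1-C2. The right-hand side of each is an aldehyde with C4 as its carbonyl carbon, and it ends in a terminal double bond between C1 and C7. The new bond is C5-C2, and the bond O8-C7 is lost. C4-O8 and C7-C1 rise to double bonds; C5-C4 and C1-C2 drop to single bonds. On both sides the changed group sits directly on an atom whose bonds change: C2, an alkene carbon on the left-hand side and a stereocentre bonded to C1 and C5 on the right-hand side.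

Two reaction energies within 1.0 kcal/mol of each other are too close to call; otherwise the more negative one is named as the lower; for both members the reaction energy is taken between the reactant and the product, each at its lowest located minimum, right-hand side less left-hand side; the reaction energies compared are electronic ones, for the gas phase; structures are not part of the comparison: reactants and products are those optimised at B3LYP-D3(BJ)/def2-SVP for both levels.

The cyanomethyl member's reaction energy at B3LYP-D3(BJ)/def2-SVP amounts to -17.5 kcal/mol, the hydroxymethyl member's to -16.9 kcal/mol: too close to call, the difference being 0.6 kcal/mol.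

The cyanomethyl member has a reaction energy of -18.1 kcal/mol at ωB97M-V/def2-TZVP, the hydroxymethyl member one of -16.6 kcal/mol: a difference of 1.5 kcal/mol, and the cyanomethyl member lies lower.

Run the hydroxymethyl member's reaction forwards and the cyanomethyl member's backwards, on paper: the energy of that exchange is the hydroxymethyl member's reaction energy less the cyanomethyl member's.

Between B3LYP-D3(BJ)/def2-SVP and ωB97M-V/def2-TZVP the shifts in reaction energy are -0.6 kcal/mol for the cyanomethyl member, +0.3 kcal/mol for the hydroxymethyl member; that takes the difference from +0.6 kcal/mol to +1.5 kcal/mol: a change of 0.9 kcal/mol.

The count for this class covers 1,459 pairs built from 1,490 reactions: a pair's difference changes by a median of 0.7 kcal/mol, against 1.1 kcal/mol for a reaction energy alone, both as sizes; in eight pairs out of ten the change is 1.5 kcal/mol or less; of 1,071 pairs with a lower member at B3LYP-D3(BJ)/def2-SVP, that member is still the lower at ωB97M-V/def2-TZVP in 929, the other one in 1, and the call is too close in 141; this pair is one of the pairs counted for the class.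

Given a further pair from this class, no correction is applied: the difference at B3LYP-D3(BJ)/def2-SVP is taken over at ωB97M-V/def2-TZVP, and eight times out of ten that misses by 1.5 kcal/mol or less; of the 1,071 ranked pairs the ranking survives in 929; one reaction energy alone shifts by 1.1 kcal/mol in the median, more than the 0.7 kcal/mol of a difference but short of double; the accuracy of either level is not what these counts test.

The rule, applied to this pair, misses by 0.9 kcal/mol, within the 1.5 kcal/mol allowed; no ranking can be given at B3LYP-D3(BJ)/def2-SVP; at ωB97M-V/def2-TZVP the cyanomethyl member is the lower.

How often such an estimate holds was counted on some computed cases of the class; for further cases it may hold less often.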